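The forecaster could see the structures, the bonds that change, the level, the medium and the question. It could see no number of the calculation. I begin from the same drawing: `[CH3:5][OH:6].Clc1cccc(C[CH:3]=[O:1])c1>>[CH2:5]=[O:6].Clc1cccc(C[CH2:3][OH:1])c1`.

The step drawn here, read from left to right, is an uncatalysed transfer of two hydrogens from an alcohol to a carbonyl group. Partner A is `[CH3:5][OH:6]`, which bears C5, H6, H5 and O6, and partner B is `[O:1]=[CH:3]Cc1cccc(Cl)c1`, which bears O1 and C3.

I read the drawing before anything else. Partner A has one carbon, C5, with O6 on it. C5 carries three hydrogens, and H5 is one of them. H6 sits on O6. Partner B has a benzene ring with a chlorine on it. A methylene group links the ring to C3. C3 carries one hydrogen in the drawing, and it carries the double bond to O1. The chlorine stands meta to that methylene group.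

Now I list what must change. Two bonds must form: H5-C3 and H6-O1. Two must break: H5-C5 and O6-H6. H5 travels from carbon to carbon. H6 travels from oxygen to oxygen. C5-O6 rises to a double bond. C3-O1 drops to a single bond. The products are `[CH2:5]=[O:6]` and `[OH:1][CH2:3]Cc1cccc(Cl)c1`. On the product side, C5 and O6 make a carbonyl group, and C3 and O1 make an alcohol group.

Next comes the forecaster's line of thought. The forecaster reasoned that no acid would polarize the carbonyl. It reasoned that no base would activate the alcohol. The forecaster judged the passage of H5 between two carbons to be intrinsically costly. The forecaster thought the chlorine would help the carbonyl carbon only marginally. The forecaster expected the exchange as a whole to be uphill. From that it concluded that the transition state should be late. H5 should sit displaced toward C3. H6 should already be largely across to O1. The forecaster expected H6-O1 to be a little longer than a normal hydroxyl bond. It expected H5-C5 to be stretched well beyond a normal carbon-hydrogen bond. It inferred one figure for the barrier from those costs.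

There the forecast ends. I turn to the optimised structures and take the lengths one bond at a time. My starting point is the carbon-hydrogen bond that must break. The calculation gives H5-C5 at 1.11 Å at the reactant end of the path. Next comes H5-C5 at 1.36 Å at the transition state. The forecast of 1.38 Å for H5-C5 is 0.02 Å longer than the calculated value and counts as a hit.

I move to the receiving oxygen. The path ends with H6-O1 at 0.97 Å at the product end of the path. Back at the saddle point stands H6-O1 at 1.19 Å at the transition state. The forecast of 1.15 Å for H6-O1 is 0.04 Å shorter than the calculated value and counts as a hit.

Two lengths remain. I note H5-C3 at 1.34 Å and O6-H6 at 1.19 Å.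

Now the height. How much energy does the saddle point cost? I need a convention before I put down any energy. Barriers are counted from the complex of the two partners; unless something else is named they are given in electronic energy, in the gas phase, at ωB97X-D/def2-SVP//B3LYP-D3(BJ)/def2-SVP. On the geometries optimised at B3LYP-D3(BJ)/def2-SVP, the saddle point's and those of the minima on both sides, the barrier in electronic energy above the complex of the two partners in the gas phase comes to 30.8 kcal/mol at B3LYP-D3(BJ)/def2-SVP, 33.1 kcal/mol at B3LYP/6-31G(d), 32.9 kcal/mol at B3LYP-D3(BJ)/def2-TZVP, 29.2 kcal/mol at PBE0-D3(BJ)/def2-TZVP and 33.5 kcal/mol at ωB97X-D/def2-SVP. The blind forecast of 43.0 kcal/mol for the barrier in electronic energy above the complex of the two partners at ωB97X-D/def2-SVP//B3LYP-D3(BJ)/def2-SVP in the gas phase lies 9.5 kcal/mol over the calculated value.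

I take the two ends of the path next. Here I find a reaction energy of 2.2 kcal/mol in electronic energy between the minima at the two ends of the path at ωB97X-D/def2-SVP//B3LYP-D3(BJ)/def2-SVP in the gas phase.

Where does the cost of the saddle point sit? I split it by partner. The electronic distortion energy of partner B at B3LYP-D3(BJ)/def2-SVP in the gas phase, 16.2 kcal/mol, is smaller than that of partner A, 47.9 kcal/mol. Against those distortions stands an electronic interaction energy of -44.6 kcal/mol between the two distorted partners at the transition state at B3LYP-D3(BJ)/def2-SVP in the gas phase.

Now the look of the transition state. For that I need bond orders and charges. Bond orders are Wiberg bond orders in the IAO basis and charges are IAO charges, at B3LYP-D3(BJ)/def2-SVP. I begin with the two carbons that trade H5. I set a charge of -0.16 e on C5 at the reactant end of the path beside a charge of 0.01 e on C5 at the transition state. For the carbonyl carbon I set a charge of 0.28 e on C3 at the reactant end of the path beside a charge of 0.14 e on C3 at the transition state.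

Then the four bonds to hydrogen. The bond order of H5-C3 at the transition state, 0.47, and that of H6-O1, 0.44, are about the same. The bond order of H5-C5 at the transition state, 0.46, and that of O6-H6, 0.44, are about the same. The two carbon-oxygen bonds show a C5-O6 bond order of 1.34 at the transition state and a C3-O1 bond order of 1.31.

How far along is the whole change? On average the four forming and breaking bonds stand at 51% of their change in bond order. At the transition state, H5-C3, H6-O1, H5-C5 and O6-H6 are about equally far along. Along the path the bonds change in one stage. The blind forecast that the transition state would be late does not hold: the transition state is central.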